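How high is the barrier between the two structures of this step, `C[C@@H:2]1[CH:1]=[C:6](c2cccnc2)[O:4]1>>C/[CH:2]=[CH:1]/[C:6](c1cccnc1)=[O:4]`?

The step drawn here, read from left to right, is a four-electron ring opening of a 2H-oxete.

The left-hand structure holds a four-membered ring. Its members, in sequence, are O4, C2, C1 and C6, with the double bond drawn between C1 and C6. C2 carries the methyl group and a hydrogen, C1 carries a hydrogen, and C6 carries the pyridine ring. Between the drawn structures, the O4-C2 bond breaks and no new bond forms. O4-C6 rises to a double bond, C1-C2 rises to a double bond, and C6-C1 drops to a single bond.

Four bonds are therefore involved, and the drawing leaves several matters open. How far does O4-C2 stretch on the way to the transition state? What has happened to the other three bonds by that point? Which end of the parting bond takes up electrons?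

The optimised structures have O4-C2 measuring 1.48 Å at the reactant end of the path and O4-C2 measuring 1.97 Å at the transition state. For what comes next, the bond orders are of Wiberg's kind, in the IAO basis and the charges are IAO charges, at B3LYP-D3(BJ)/def2-SVP. The parting bond has an O4-C2 bond order of 0.51 at the transition state, and O4-C2 has made 46% of its change in bond order. Around the ring, the calculation has an O4-C6 bond order of 1.31, a C1-C2 bond order of 1.24 and a C6-C1 bond order of 1.46.

Where does this point lie between the two ends? The transition state is central, and along the path the bonds change in one stage.

For the oxygen end of the parting bond, the calculation has O4 with a charge of -0.39 e at the reactant end of the path and O4 with a charge of -0.46 e at the transition state. Its carbon partner appears as C2 with a charge of 0.13 e at the reactant end of the path and C2 with a charge of 0.12 e at the transition state.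

That leaves the height of the pass and the end of the step. For the energies, the level is ωB97M-V/def2-TZVP//B3LYP-D3(BJ)/def2-SVP in the gas phase and the energies are given in free energy (low modes after Grimme, 1 M), unless something else is named; a barrier is counted from the minimum at the reactant end of the path. The climb comes out as a 23.0 kcal/mol barrier in free energy (low modes after Grimme, 1 M) above the minimum at the reactant end of the path at ωB97M-V/def2-TZVP//B3LYP-D3(BJ)/def2-SVP in the gas phase. The step closes with a reaction energy of -24.0 kcal/mol in free energy (low modes after Grimme, 1 M) between the minima at the two ends of the path at ωB97M-V/def2-TZVP//B3LYP-D3(BJ)/def2-SVP in the gas phase.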